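On seeing `O[C:9](O)=[N:2][C:7]#[CH:4]` beside `O[C:9](O)=[CH:4][C:7]#[N:2]`, the forecaster pictured the carbon C9, with its two hydroxyl groups, travelling along the three-atom chain of N2, C7 and C4. As drawn, C9-N2 breaks and C9-C4 forms, the alkyne of the reactant is replaced by a nitrile, and the imine by an alkene. The forecaster reasoned that the lone pairs of the two hydroxyl groups could support the migrating carbon while its link to nitrogen loosens. It reasoned that this support should help C9 to bridge across C7 with both partial bonds in place. The forecaster thought the geometry would be demanding, since a linear chain would have to bend for C9 to reach both of its ends. The forecaster judged that the hydroxyl groups should reduce this cost but would leave a high activation energy standing. For the saddle point the forecaster expected two long partial bonds, with the breaking bond to nitrogen expected to be the shorter of the two. The forecaster argued that nitrogen is the smaller atom and that its bond to C9 would still be largely intact. As to position along the path, the forecaster concluded that the bridged arrangement would make the transition state central.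

The computed saddle point is a structure in which the reacting atoms C9, N2, C7 and C4 form a ring of four atoms, and it carries a single imaginary frequency of 507i cm-1. The geometry can be taken one bond at a time. For the bond being made, the optimised structure has a C9-C4 distance of 1.76 Å at the transition state, against a C9-C4 distance of 1.36 Å at the product end of the path. The blind forecast of 2.05 Å for C9-C4 at the transition state came out 0.29 Å too long. For the bond being given up, the starting value is a C9-N2 distance of 1.29 Å at the reactant end of the path, and the saddle point shows a C9-N2 distance of 1.59 Å at the transition state. On this second length, the forecast of 1.85 Å for C9-N2 came out 0.26 Å too long.

How far the electronic reorganisation has come at this geometry is a separate question from the distances. Throughout what follows, the charges are IAO charges and the bond orders are of Wiberg's kind, in the IAO basis, at B3LYP-D3(BJ)/def2-SVP. By this measure C9-C4 has covered 33% of the way to its product bond order at the transition state, and C9-N2 has covered 57% of the way to its product bond order. The calculation also finds that the two forming and breaking bonds have made 45% of their change in bond order on average. Regarding the place of the saddle point on the path, the blind forecast that the transition state would be central holds: the transition state is central.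

There remains the energy, the quantity for which the structural argument offered the least purchase. A convention is needed here: energies are given in electronic energy at M06-2X/def2-TZVP//B3LYP-D3(BJ)/def2-SVP in the gas phase, unless something else is named, and a barrier is counted from the minimum at the reactant end of the path. The overall change is a reaction energy in electronic energy between the minima at the two ends of the path at M06-2X/def2-TZVP//B3LYP-D3(BJ)/def2-SVP in the gas phase that comes to -26.3 kcal/mol. The climb to the four-membered saddle point comes out as a barrier of 75.2 kcal/mol in electronic energy above the minimum at the reactant end of the path at M06-2X/def2-TZVP//B3LYP-D3(BJ)/def2-SVP in the gas phase. The blind forecast of 42.0 kcal/mol for the barrier in electronic energy above the minimum at the reactant end of the path at M06-2X/def2-TZVP//B3LYP-D3(BJ)/def2-SVP in the gas phase came out 33.2 kcal/mol too low.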